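A: Take `c1cc([C@@H:7]2[CH:2]=[CH:5][CH2:3]2)ccn1>>c1cc(/[CH:7]=[CH:2]\[CH:5]=[CH2:3])ccn1`. On the left, C7 carries one hydrogen and the pyridine ring, bonded through the ring carbon opposite the nitrogen.

B: And what stands next to C7?

A: C7 has two neighbours in the four-membered carbon ring: C2, one end of the double bond, and C3, the methylene carbon. C5 is the other end of that double bond and is bonded to C3. C2 and C5 each bear one hydrogen.

B: So the pyridine ring stands on a saturated carbon, one atom away from the double bond. Which bond must go to reach the right-hand side?

A: Compare the connections. In `[CH2:3]=[CH:5]/[CH:2]=[CH:7]\c1ccncc1` the four carbons form an open chain, C7, C2, C5, C3, with the pyridine ring on one end and a methylene end at the other. C7 and C3 are bonded on the left and apart on the right, so C7-C3 breaks.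

B: Does a new bond form between atoms that were apart?

A: None does. The chain keeps its neighbours, and the double bonds change place. C7-C2 rises to a double bond, C5-C3 rises to a double bond, and C2-C5 drops to a single bond.

B: One double bond on the left, two on the right?

A: Yes, a diene joined directly to the pyridine ring. As drawn, the double bond at C7 has the pyridine ring and C5 on the same side.

B: Does any atom come or go?

A: None. The step is an isomerisation: the four-membered ring opens, the pyridine ring stays as it is, and every hydrogen stays on its carbon.

B: How high is the barrier to that opening?

A: No structure was relaxed in a solvent: each number there rests on single points at the gas-phase geometries and is set against the gas phase; energies are electronic, at B3LYP-D3(BJ)/def2-SVP, the barrier counted from the minimum at the reactant end of the path; 0.5 kcal/mol or less counts as about the same. In the calculation, the step has a barrier of 34.8 kcal/mol in the gas phase.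

A: In acetonitrile the conductor-like model lowers the barrier by 0.6 kcal/mol and SMD lowers it by 0.1 kcal/mol: the second counts as about the same as in the gas phase.

A: In toluene the conductor-like model lowers the barrier by 0.3 kcal/mol and SMD raises it by 0.4 kcal/mol: both count as about the same as in the gas phase.

A: In the conductor-like model the barrier comes out about the same in acetonitrile and in toluene: 0.3 kcal/mol apart.

B: Which atoms do we watch along the opening?

A: The charges are IAO charges. The labelled atoms are the four carbons of the ring as drawn, C7, C2, C5 and C3: C7-C3 breaks, C7-C2 rises to a double bond, C5-C3 rises to a double bond, and C2-C5 drops to a single bond. Signs aside, the labelled atoms bear about as much charge at the transition state as at the reactant end of the path. Of every 100 steps computed alike whose labelled atoms bear about as much charge, signs aside, at the transition state, acetonitrile in the conductor-like model lowers the barrier in 54, leaves it about the same in 33 and raises it in 13: this step is one of the 54 with the lower barrier; in SMD acetonitrile leaves this step's barrier about the same.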